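`COC[C:2]#[N+:10][CH-:1][C:9]1=[C:4]([CH3:6])CCCC1`

This step asks you to make H6-C2 and to break H6-C6, and here it is as drawn: `COC[C:2]#[N+:10][CH-:1][C:9]1=[C:4]([CH3:6])CCCC1>>COC/[CH:2]=[N:10]/[CH:1]=[C:9]1/CCCC[C:4]1=[CH2:6]`. As drawn, from left to right, this step is a [1,6] shift of hydrogen from a methyl group, cis to the dipole on the far carbon of the vinyl group, to the nitrile carbon of a C-vinyl nitrile ylide, giving a 2-azatriene.

Read the structures with me. Where does the hydrogen start? C6 is the methyl carbon on C4, and H6 is one of its three hydrogens. C4 carries a double bond to C9, and both of these carbons belong to the ring. The ring is six-membered. Where does the hydrogen land? On C2, the nitrile carbon, which bears the methoxymethyl group and is joined to N10. N10 carries the formal positive charge. C1 carries the formal negative charge, and it links N10 to C9. The product as drawn has no formal charges. Look at the skeleton too: C6-C4 rises to a double bond, C9-C1 rises to a double bond, C4-C9 drops to a single bond, and C2-N10 drops from a triple to a double bond.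

Now you can put the questions. How high is the barrier? And which barrier do you mean, when one saddle point can be quoted as several numbers?

Let us fix the convention: unless something else is named, barriers are counted from the reactant at its lowest located minimum and given in electronic energy, in the gas phase, at ωB97M-V/def2-TZVP//B3LYP-D3(BJ)/def2-SVP. Start with the bare electronic energy: here the calculation has a 16.9 kcal/mol barrier at ωB97M-V/def2-TZVP//B3LYP-D3(BJ)/def2-SVP in the gas phase, in electronic energy, above the reactant at its lowest located minimum.

Now go through the kinds of energy one at a time. Include the zero-point energy and you read a 14.7 kcal/mol barrier at ωB97M-V/def2-TZVP//B3LYP-D3(BJ)/def2-SVP in the gas phase, in electronic energy with zero-point energy, above the reactant at its lowest located minimum. What about the enthalpy? There you have a 13.8 kcal/mol barrier at ωB97M-V/def2-TZVP//B3LYP-D3(BJ)/def2-SVP in the gas phase, in enthalpy, above the reactant at its lowest located minimum.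

The free energy of activation is the free-energy difference between the saddle point and the starting minimum, that is, the enthalpy of activation minus the temperature times the entropy of activation. In its plain harmonic form, this quantity comes to a 16.5 kcal/mol barrier at ωB97M-V/def2-TZVP//B3LYP-D3(BJ)/def2-SVP in the gas phase, in free energy (harmonic, 1 atm), above the reactant at its lowest located minimum. And the low modes? Treat them after Grimme and you find a 15.9 kcal/mol barrier at ωB97M-V/def2-TZVP//B3LYP-D3(BJ)/def2-SVP in the gas phase, in free energy (low modes after Grimme, 1 atm), above the reactant at its lowest located minimum.

What happens when you change the standard state? The harmonic treatment now gives a 16.5 kcal/mol barrier at ωB97M-V/def2-TZVP//B3LYP-D3(BJ)/def2-SVP in the gas phase, in free energy (harmonic, 1 M), above the reactant at its lowest located minimum. The Grimme treatment gives a 15.9 kcal/mol barrier at ωB97M-V/def2-TZVP//B3LYP-D3(BJ)/def2-SVP in the gas phase, in free energy (low modes after Grimme, 1 M), above the reactant at its lowest located minimum.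

From where is the climb counted? The path offers a starting point of its own, and from there you get a 15.4 kcal/mol barrier at ωB97M-V/def2-TZVP//B3LYP-D3(BJ)/def2-SVP in the gas phase, in electronic energy, above the minimum at the reactant end of the path.

Where does the step lead? The hybrid functional finds a reaction energy of -11.8 kcal/mol at B3LYP-D3(BJ)/def2-SVP in the gas phase, in electronic energy, between the minima at the two ends of the path. The single-point energies give a reaction energy of -17.3 kcal/mol at ωB97M-V/def2-TZVP//B3LYP-D3(BJ)/def2-SVP in the gas phase, in electronic energy, between the minima at the two ends of the path.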